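Bonds to make and break, labels as drawn: `CC(C)[C@H:11]1[CH:5]=[CH:2][CH2:1][CH:7]=[CH:3]1>>CC(C)[c:11]1[cH:5][cH:2][cH:1][cH:7][cH:3]1.[H][H]`. The step drawn here, read from left to right, is a loss of dihydrogen from a cyclohexa-1,4-diene to an arene. There is one new bond, H11-H1, and it is the dihydrogen molecule of the product side, `[H][H]`. Two bonds are gone: H11-C11 and C1-H1. The reactant, `CC(C)[CH:11]1[CH:5]=[CH:2][CH2:1][CH:7]=[CH:3]1`, is a six-membered carbon ring with one isopropyl substituent. C11 is the ring carbon bearing that isopropyl group, and H11 is its sole hydrogen. C1 is the ring methylene carbon: it bears H1 and a second, unnamed hydrogen. Each departing hydrogen comes from a different ring carbon. The other product is isopropylbenzene, `CC(C)[c:11]1[cH:5][cH:2][cH:1][cH:7][cH:3]1`, where C11 bears no hydrogen and C1 bears one. C5-C2 and C7-C3 are the drawn double bonds of the reactant, and on the product side they are ring bonds of the arene. C11-C5, C11-C3, C2-C1 and C1-C7 are drawn single in the reactant and gain double-bond character in the arene. Each reaction energy is the difference between the separate, relaxed molecules of the two sides: what the product side has, less what the reactant side has; throughout this class one molecule becomes two; geometries, harmonic frequencies and energies are all computed at B3LYP-D3(BJ)/def2-SVP in the gas phase; 298.15 K, every species an ideal gas at 1 atm. This step has an electronic reaction energy of -3.1 kcal/mol; in free energy it stands at -17.5 kcal/mol: a correction of -14.4 kcal/mol. By itself the entropy term is -8.7 kcal/mol: each of the two products has translation and rotation of its own, where the one reactant had a single share; the rest of the correction, -5.7 kcal/mol, is zero-point energy and thermal enthalpy. Leaving the class aside and counting all 8,144 computed steps in which one molecule becomes two, none larger than 24 non-hydrogen atoms, -15.1 kcal/mol is the median correction, and from -17.1 kcal/mol to -13.3 kcal/mol lie four in five; for a similar step of a class not counted here: take 15.1 kcal/mol off its electronic reaction energy; margin 2.0 kcal/mol. The margin is too narrow for some kinds of splitting, though, which take off about 18 kcal/mol. Set apart as this class, 117 counted steps show a median correction of -13.8 kcal/mol, with -15.3 kcal/mol to -13.3 kcal/mol for four in five; this step's own correction lies inside that range. The reaction energy in free energy of a further step of this class is estimated by its electronic reaction energy less 13.8 kcal/mol, the margin being 1.5 kcal/mol (how far that range reaches from its median); a margin here is on the correction alone, not on the reaction energy's own accuracy. This step by the coarser rule: -18.2 kcal/mol, against -17.5 kcal/mol from the calculation, a gap of 0.7 kcal/mol, inside that rule's margin of 2.0 kcal/mol. The class's rule yields -3.1 kcal/mol less 13.8 kcal/mol, that is -16.9 kcal/mol, and leaves 0.6 kcal/mol to the computed -17.5 kcal/mol: inside the class's margin of 1.5 kcal/mol; on this step the class's rule is the closer of the two.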